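In `C[C:3](CC1OCCO1)=[O+:8][BH3-:4]>>C[C@@H:3](CC1OCCO1)[O:8][BH2:4]`, H4-C3 forms. In the same step, B4-H4 breaks. The step drawn here, read from left to right, is a hydride shift from boron to carbon in the Lewis adduct of a borane and a carbonyl compound. In the reactant, the boron atom B4 carries three hydrogens, H4 among them, and is attached to O8, the carbonyl oxygen of a ketone. O8 bears a formal positive charge and B4 a formal negative one. The carbonyl carbon C3 is double-bonded to O8 and also carries a methyl group and a methylene group. That methylene group leads to a carbon of a five-membered dioxolane ring, the ring carbon that stands between the two ring oxygens. In the step, H4 passes from B4 to C3, and C3-O8 drops to a single bond. The product has no formal charges. In it, O8 links C3 to B4, and B4 has two hydrogens. C3 now has four different partners: the former H4, O8, the methyl group and the methylene group. It is drawn as a stereocentre with one defined configuration. As its zero a barrier has the reactant at its lowest located minimum; the level is B3LYP-D3(BJ)/def2-SVP throughout, and the kind of energy is electronic; the structures are the gas-phase ones throughout, and a solvent model is laid on them in single-point calculations. For this step the calculation gives a barrier of 16.4 kcal/mol in the gas phase and of 17.5 kcal/mol in a conductor-like polarizable continuum model of toluene, and the shift is +1.1 kcal/mol. In the class as counted, 257 steps, the median shift of the barrier is +1.5 kcal/mol; eight of ten lie between +1.1 kcal/mol and +1.9 kcal/mol; this step, itself counted, lies at the lower edge of that span. Should a further step of the class come up, to get the barrier in the conductor-like model of toluene, add 1.5 kcal/mol to the one in the gas phase; the margin that goes with the estimate is 0.4 kcal/mol, the farthest that the span runs from its median; the margin tells how well the one medium's barrier can stand in for the other's, nothing on the continuum model's accuracy. Worked through for this step, 16.4 kcal/mol plus 1.5 kcal/mol equals 17.9 kcal/mol; in the conductor-like model of toluene the calculation finds 17.5 kcal/mol; the two lie 0.4 kcal/mol apart, inside the margin; with nothing added the gap would be 1.1 kcal/mol.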